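Study notes on one shift of a carbon from nitrogen to carbon. The forecaster could see only the structures, the bonds that change, the level, the medium and what was asked; it could see no number of the calculation.

The step as drawn is `[H]/N=[CH:1]/[N:5](C)/[CH:3]=[CH:7]\O>>[H]/N=[CH:1]/[CH:7](O)/[CH:3]=[N:5]/C`. Reading the left side: N5 carries the methyl group and is bonded to C1 and C3. C1 has a double bond to the other nitrogen, the one with the hydrogen. C3 has a double bond to C7, and C7 carries the hydroxyl group. Reading the right side: C1 now hangs on C7, which also keeps the hydroxyl group and C3. N5 is left with C3 and its methyl group. So C1-C7 forms and N5-C1 breaks, while N5-C3 rises to a double bond and C3-C7 drops to a single bond. The four reacting atoms, C1, N5, C3 and C7, form a ring at the transition state.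

The forecaster reasoned that a sigma bond moving across an allylic system was no favourable pericyclic process. It concluded that the transition state must be polar and loose. The forecaster assumed that N5 would push electron density toward C7, and that the imine nitrogen on C1 would accept density. As N5-C1 stretched, a cation-like piece should float above an anion-like partner. Separating charge in the gas phase should add to the cost of the shift. The forecaster inferred its barrier from these two points. The forecaster pictured both partial bonds stretched well past their normal lengths, and it reasoned that the whole arrangement would be nearly symmetrical. The transition state should sit central on the path because bond making and bond breaking should be about equally advanced. No strong driving force should pull it toward the reactant side.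

Now to the calculation, and the convention for what comes: energies are given in electronic energy at M06-2X/def2-TZVP//B3LYP-D3(BJ)/def2-SVP in the gas phase, unless something else is named, and a barrier is counted from the minimum at the reactant end of the path. How high is the climb for this shift? Keeping the structures of the saddle point and of the minima on both sides as B3LYP-D3(BJ)/def2-SVP gave them, the barrier in electronic energy above the minimum at the reactant end of the path in the gas phase is 58.6 kcal/mol at B3LYP-D3(BJ)/def2-SVP, 58.6 kcal/mol at ωB97M-V/def2-TZVP and 59.5 kcal/mol at M06-2X/def2-TZVP. The blind forecast of 36.0 kcal/mol for the barrier in electronic energy above the minimum at the reactant end of the path at M06-2X/def2-TZVP//B3LYP-D3(BJ)/def2-SVP in the gas phase lies 23.5 kcal/mol under the calculated value. And the balance of the step? Next comes a reaction energy in electronic energy between the minima at the two ends of the path at M06-2X/def2-TZVP//B3LYP-D3(BJ)/def2-SVP in the gas phase that comes to 4.7 kcal/mol.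

On to the geometry. Start with the forming bond, which finishes with a C1-C7 distance of 1.52 Å at the product end of the path. Along the way the optimised structure has a C1-C7 distance of 1.89 Å at the transition state. The forecast of 2.10 Å for C1-C7 is 0.21 Å longer than the calculated value. The breaking bond starts from an N5-C1 distance of 1.39 Å at the reactant end of the path. Its partial bond stands at an N5-C1 distance of 1.50 Å at the transition state. The forecast of 1.92 Å for N5-C1 is 0.42 Å longer than the calculated value.

A word on the yardstick for the electronic side: the bond orders are of Wiberg's kind, in the IAO basis and the charges are IAO charges, at B3LYP-D3(BJ)/def2-SVP. The bonds that form and break show a bond order of 0.56 for C1-C7 at the transition state and a bond order of 0.87 for N5-C1. Around the ring, the remaining two show a bond order of 1.61 for N5-C3 and a bond order of 1.13 for C3-C7. In terms of progress, C1-C7 has covered 57% of the way to its product bond order, and N5-C1 has covered 25% of the way to its product bond order. C1-C7 is further along than N5-C1 at the transition state. Bond making and bond breaking are thus less evenly advanced than the forecaster expected. Across the whole shift, the path runs in one stage. The two forming and breaking bonds have made 41% of their change in bond order on average at the transition state. As to where the saddle point sits on the path, the blind forecast that the transition state would be central holds: the saddle point is central.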